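`CC(C)/[C:6](C)=[S+:1]/[O-:7].COC(=O)[CH:5]=[CH2:4]>>COC(=O)[C@H:5]1[O:7][S:1][C@@:6](C)(C(C)C)[CH2:4]1`

`CC/[C:6](C)=[S+:1]/[O-:7].COC(=O)[CH:5]=[CH2:4]>>CC[C@@:6]1(C)[S:1][O:7][C@@H:5](C(=O)OC)[CH2:4]1`

Taken from left to right as drawn, the one reaction is a 1,3-dipolar cycloaddition of a sulfine (a thiocarbonyl oxide) to an alkene and so is the other.

Single change: the group on C6 is isopropyl in the isopropyl member and ethyl in the ethyl member. The left-hand side of each holds two molecules. One is the sulfine: C6 is double-bonded to S1, S1 bears a positive formal charge, and O7, attached to S1, bears a negative one. C6 also carries a methyl group and the group that differs. The other molecule is the alkene, with its double bond between C4 and C5, a methylene end at C4 and the methoxycarbonyl group on C5. The right-hand side of each is one molecule without formal charges, a five-membered ring running C6, S1, O7, C5, C4. Two bonds are new there, C6-C4 and O7-C5. C6-S1 drops to a single bond, and C4-C5 drops to a single bond. No bond breaks outright as drawn. The group that differs stands directly on C6 on both sides: on the left-hand side on the carbon of the C6-S1 double bond, on the right-hand side on a ring atom that holds the new C6-C4 bond.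

What is compared throughout is the electronic reaction energy in the gas phase; both reaction energies are defined alike: the difference between the separate, relaxed molecules of the two sides, with the left-hand side subtracted; the same structures, those optimised at B3LYP-D3(BJ)/def2-SVP, are used at both levels; which member has the lower, that is the more negative, reaction energy is said only for differences above 1.0 kcal/mol.

The isopropyl member's reaction energy at B3LYP-D3(BJ)/def2-SVP amounts to -35.5 kcal/mol, the ethyl member's to -36.6 kcal/mol; the ethyl member's reaction energy is the lower of the two, by 1.1 kcal/mol.

At B3LYP-D3(BJ)/def2-TZVP the reaction energy of the isopropyl member is -17.3 kcal/mol and that of the ethyl member -18.5 kcal/mol; the ethyl member's reaction energy is the lower of the two, by 1.2 kcal/mol.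

Subtracting the isopropyl member's reaction energy from the ethyl member's gives the energy of a formal exchange: the ethyl member's reaction forwards, the isopropyl member's backwards.

The shifts from B3LYP-D3(BJ)/def2-SVP to B3LYP-D3(BJ)/def2-TZVP are +18.2 kcal/mol (the isopropyl member) and +18.1 kcal/mol (the ethyl member): the difference goes from -1.1 kcal/mol to -1.2 kcal/mol, a change of 0.1 kcal/mol.

The count for this class covers 480 pairs built from 376 reactions: by size, reaction energies shift by 18.3 kcal/mol in the median and differences change by 0.6 kcal/mol; eight in ten differences change by no more than 1.5 kcal/mol; 374 pairs can be ranked at B3LYP-D3(BJ)/def2-SVP, and at B3LYP-D3(BJ)/def2-TZVP the ranking is unchanged in 329, reversed in 2 and lost, as too close, in 43; this pair is part of that count.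

For a pair of the class that was not counted, take the difference at B3LYP-D3(BJ)/def2-TZVP to be its value at B3LYP-D3(BJ)/def2-SVP: within 1.5 kcal/mol of that value eight times out of ten; of the 374 ranked pairs the ranking survives in 329; one reaction energy alone shifts by 18.3 kcal/mol in the median, at least double the 0.6 kcal/mol of a difference; the 1.5 kcal/mol reflects how the differences scatter, not how accurate either level is.

This pair's own difference changes by 0.1 kcal/mol between the two settings, within the rule's 1.5 kcal/mol; and the ethyl member keeps the lower reaction energy from B3LYP-D3(BJ)/def2-SVP to B3LYP-D3(BJ)/def2-TZVP.

How often such an estimate holds was counted on some computed cases of the class; for further cases it may hold less often.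

The reaction energies are better taken from ωB97M-V/def2-TZVP, which on the same geometries gives -28.2 kcal/mol for the isopropyl member and -29.2 kcal/mol for the ethyl member.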